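`COc1cccc(CC[S@@H+:9][SiH2-:6])c1>>COc1cccc(CC[S:9][SiH3:6])c1`

`FC(F)(F)CC[S@H+:9][SiH2-:6]>>FC(F)(F)CC[S:9][SiH3:6]`

Each of the two reactions drawn here, read from left to right, is a shift of a hydrogen from sulfur to silicon in the Lewis adduct of a silylene with a single thiol molecule, the second half of the insertion into the S-H bond, computed in the gas phase.

The single change in constitution between the two structures is the group at the end of the carbon chain on sulfur: the 3-methoxyphenyl member carries there a benzene ring with a methoxy group meta to the chain, and the trifluoromethyl member carries a carbon with three fluorines. That group stands on neither reacting atom and on no neighbour of one: two methylene carbons lie between it and S9. Everything else in the two reactants is drawn alike, except for the opposite configuration at S9, which does not affect the barriers. Each reactant has S9 bonded to three atoms, a methylene carbon, Si6 and H9, and bearing a positive formal charge; Si6 bears the negative formal charge and two hydrogens of its own. In both reactions H9 passes from sulfur to silicon: the Si6-H9 bond forms and the S9-H9 bond breaks in the same step. S9 and Si6 stay joined throughout. As drawn, the chain and the changed group keep all their bonds. Each product is a neutral sulfide: S9 is bonded to the methylene carbon and to Si6, and Si6 carries three hydrogens, the former H9 among them.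

The zero of both barriers is the reactant at its lowest located minimum; two barriers that lie 1.0 kcal/mol or less apart count as too close to call; each structure is optimised at B3LYP-D3(BJ)/def2-SVP, and the harmonic frequencies are computed on it at the same level; the level B3LYP-D3(BJ)/def2-SVP and the gas phase apply to every barrier here; to get the zero-point-corrected energy, the harmonic vibrations' zero-point energy is added to the electronic energy. In electronic energy the barrier is 16.1 kcal/mol for the 3-methoxyphenyl member and 14.7 kcal/mol for the trifluoromethyl member; the trifluoromethyl member's is the lower by 1.4 kcal/mol. In the zero-point-corrected energy one finds a barrier of 13.7 kcal/mol for the 3-methoxyphenyl member and of 12.5 kcal/mol for the trifluoromethyl member; the gap is 1.2 kcal/mol, and the lower barrier is the trifluoromethyl member's. The 3-methoxyphenyl member's barrier moves by -2.4 kcal/mol from electronic energy to the zero-point-corrected energy, the trifluoromethyl member's by -2.2 kcal/mol; with its sign, as the trifluoromethyl member's barrier less the 3-methoxyphenyl member's, the gap reads -1.4 kcal/mol and then -1.2 kcal/mol: a move of 0.2 kcal/mol. For the 123 pairs counted in this class, which 117 reactions make up, a barrier's move has a median size of 2.3 kcal/mol, a gap's move one of 0.1 kcal/mol, and eight of ten gaps move by no more than 0.2 kcal/mol; where the gap is called in electronic energy, in 50 pairs, the order holds in the zero-point-corrected energy in 49, turns in none and is too close to call in 1; this pair is one of those counted. Where a further pair of the class comes in, the gap in electronic energy carries over to the zero-point-corrected energy as it is, within 0.2 kcal/mol in eight cases of ten; the barriers themselves move at least twice as far: 2.3 kcal/mol in the median against 0.1 kcal/mol; none of these numbers says how accurate the harmonic treatment is. This pair's gap moves by 0.2 kcal/mol, within the allowance of 0.2 kcal/mol; and the order stands: the lower barrier is the trifluoromethyl member's in electronic energy and in the zero-point-corrected energy.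

How often such an estimate holds was counted on some computed cases of the class; for further cases it may hold less often.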